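`C=CC[N+:8](=[CH2:6])[O-:4].C[C:9](C(F)(F)F)=[CH2:3]>>C=CC[N:8]1[CH2:6][CH2:3][C@@:9](C)(C(F)(F)F)[O:4]1`

`C=CC[N+:8](=[CH2:6])[O-:4].CO[C:9](C)=[CH2:3]>>C=CC[N:8]1[CH2:6][CH2:3][C@@:9](C)(OC)[O:4]1`

Read from left to right, both reactions drawn here are of one class: each is a 1,3-dipolar cycloaddition of a nitrone to an alkene.

Same in both: the nitrone. N8 carries the formal plus charge and O4 the formal minus charge; N8 is double-bonded to the methylene carbon C6 and also bears an allyl group. That allyl group takes no part, and its double bond stays as it is in both products. The alkene partner shares one frame in both reactions: a terminal methylene C3 double-bonded to C9, with a methyl group on C9. Two bonds form, C6-C3 and O4-C9. C6-N8 drops to a single bond, and so does C3-C9. The one group that changes is the other substituent on C9. In the trifluoromethyl member it is a trifluoromethyl group, attached through its carbon; in the methoxy member it is a methoxy group, attached through its oxygen. C9 is an atom of the new O4-C9 bond, so the change sits right on a reacting atom, next to C3. Each product is a neutral five-membered ring of N8, C6, C3, C9 and O4, with the allyl group on N8. In that ring C9 holds O4, C3, the methyl group and the varied group.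

A barrier means, for both members, the height above the separated molecules; all barriers here come from one level, B3LYP-D3(BJ)/def2-SVP, in the gas phase; two barriers that lie 1.0 kcal/mol or less apart count as too close to call; one set of geometries, from B3LYP-D3(BJ)/def2-SVP, serves both kinds of energy, and the harmonic frequencies come from there too; zero-point-corrected means that the zero-point energy of the harmonic vibrations is added to the electronic energy. The members are compared by their endo transition states, and the exo ones are left out. Endo and exo go by the alkene's methyl group here, and not by its trifluoromethyl or ether group.

In electronic energy the barrier is 6.1 kcal/mol for the trifluoromethyl member and 7.9 kcal/mol for the methoxy member; between the two lies a gap of 1.8 kcal/mol, the trifluoromethyl member being the lower.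

In the zero-point-corrected energy one finds a barrier of 7.6 kcal/mol for the trifluoromethyl member and of 9.2 kcal/mol for the methoxy member, a gap of 1.6 kcal/mol with the trifluoromethyl member as the lower.

The change from electronic energy to the zero-point-corrected energy moves the trifluoromethyl member's barrier by +1.5 kcal/mol and the methoxy member's by +1.3 kcal/mol; the methoxy member's barrier less the trifluoromethyl member's makes a gap of +1.8 kcal/mol before the change and of +1.6 kcal/mol after, a move of 0.2 kcal/mol.

Across 161 counted pairs of 208 reactions in this class, a barrier's move has a median size of 1.6 kcal/mol, a gap's move one of 0.2 kcal/mol, and eight of ten gaps move by no more than 0.4 kcal/mol; where the gap is called in electronic energy, in 97 pairs, the order holds in the zero-point-corrected energy in 88, turns in none and is too close to call in 9; this pair is among those counted.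

For a further pair of this class, the gap in electronic energy carries over to the zero-point-corrected energy as it is, within 0.4 kcal/mol in eight cases of ten; the barriers themselves move at least twice as far: 1.6 kcal/mol in the median against 0.2 kcal/mol; these numbers are on the change of the kind of energy alone, not on how true the harmonic treatment is.

The gap of this pair moves by 0.2 kcal/mol, which lies within the 0.4 kcal/mol of eight in ten; and the order stands: the lower barrier is the trifluoromethyl member's in electronic energy and in the zero-point-corrected energy.

How often such an estimate holds was counted on some computed cases of the class; for further cases it may hold less often.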